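The exam question: follow the cation below from the reactant end of its path to the product end, and state the barrier and the place of the transition state.

The step as drawn is `C[C:4](=[CH2:5])[C:9](=[OH+])/[CH:3]=[CH:6]/C(F)(F)F>>C[C+:4]1[CH2:5][C@@H:6](C(F)(F)F)[CH:3]=[C:9]1O`.

On the left, C4 carries a methyl group and is joined by a double bond to C5, a methylene end. C6 carries the trifluoromethyl group and is joined by a double bond to C3, which bears one hydrogen. C9 stands between C3 and C4 and carries the protonated oxygen, which bears the formal positive charge. The two carbon-carbon double bonds flank C9, and the outer atoms of this five-carbon chain are C5 and C6. On the right, C5 and C6 are bonded, C9 carries a hydroxyl group, and the formal positive charge stands on C4, the atom with the methyl group. The product as drawn contains a five-membered ring. One bond forms, C5-C6. C5-C4 drops to a single bond, C3-C6 drops to a single bond, the bond from C9 to oxygen drops to a single bond, and C9-C3 rises to a double bond.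

The step drawn here, read from left to right, is a Nazarov cyclisation.

What follows is electronic energy at B3LYP-D3(BJ)/def2-SVP in the gas phase wherever nothing else is named, with each barrier counted from the minimum at the reactant end of the path. Bond orders are Wiberg bond orders in the IAO basis. The path has a single stage.

The two atoms to look at are C5 and C6, the outer ends of the chain. At 1% of the stretch of the path in which the bonds change the electronic energy at B3LYP-D3(BJ)/def2-SVP in the gas phase is 8.0 kcal/mol above the minimum at the reactant end of the path, with C5-C6 at 2.71 Å (bond order 0.09).

Where does the transition state lie on this stretch? The transition state comes at 51% of the stretch of the path in which the bonds change.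

How high is it? The calculation finds a barrier in electronic energy above the minimum at the reactant end of the path at B3LYP-D3(BJ)/def2-SVP in the gas phase that comes to 14.5 kcal/mol, beside a barrier in electronic energy above the minimum at the reactant end of the path at ωB97M-V/def2-TZVP//B3LYP-D3(BJ)/def2-SVP in the gas phase that comes to 15.5 kcal/mol.

Is the transition state early or late? Judged by how far the bond change has come at the transition state, 35% (under 40% early, over 60% late), the transition state is early; the per cent of the stretch says where it lies on the way, which is another measure.

Where on the stretch does the new bond C5-C6 stand midway in its change? C5-C6 reaches half of its change at 60% of the stretch of the path in which the bonds change.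

Once more the bond to look at is C5-C6. At 76% of the stretch of the path in which the bonds change the electronic energy at B3LYP-D3(BJ)/def2-SVP in the gas phase is 6.6 kcal/mol above the minimum at the reactant end of the path, with C5-C6 at 1.87 Å (bond order 0.75). At 76% of that stretch the path is not yet at its end: the energy there lies 21.9 kcal/mol above the minimum at the product end of the path. The calculation gives a -15.3 kcal/mol reaction energy in electronic energy between the minima at the two ends of the path at B3LYP-D3(BJ)/def2-SVP in the gas phase.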